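`[CH:9]#[N+:2][O-:7].c1coc([C:4]#[N:8])n1>>c1coc(-[c:4]2[o:7][n:2][cH:9][n:8]2)n1` is the hydrogen member, and `Cl[C:9]#[N+:2][O-:7].c1coc([C:4]#[N:8])n1>>Cl[c:9]1[n:2][o:7][c:4](-c2ncco2)[n:8]1` is the chloro member. The two reactions shown share their class: either one, taken from left to right as drawn, is a 1,3-dipolar cycloaddition of a nitrile oxide to a cyano group.

The single change between the two structures is one group: a hydrogen atom in the hydrogen member, a chlorine atom in the chloro member. On the left-hand side of each reaction stand two separate molecules. One is the nitrile oxide, a chain in which C9 is triple-bonded to N2 and N2 is bonded to O7, with a formal positive charge on N2 and a formal negative charge on O7. The other, identical in both members, is a five-membered ring of three carbons, one nitrogen and one oxygen; the ring carbon between the oxygen and the nitrogen carries the cyano group, C4 triple-bonded to N8. On the right-hand side stands one molecule, in which C4, O7, N2, C9 and N8 make up a new five-membered ring, joined through C4 to the ring from the left-hand side. Two new bonds form: C9-N8 and O7-C4. As drawn, C9-N2 and N8-C4 are triple bonds on the left-hand side and ring bonds on the right-hand side. The formal charges on N2 and O7 are absent from the right-hand side. The changed group sits on C9 on each side: at the end of the chain on the left-hand side and on the ring atom between N2 and N8 on the right-hand side, directly on an atom whose bonds change.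

The reaction energies compared come from the single level B3LYP-D3(BJ)/def2-SVP, for the gas phase; lower means more negative or less positive, and a lower member is named only where the two differ by more than 1.0 kcal/mol; one definition serves both members: right-hand side less left-hand side, taken between the separate, relaxed molecules of the two sides; neither kind of energy has structures of its own: structures and harmonic frequencies are those of B3LYP-D3(BJ)/def2-SVP; in the free energies the temperature is 298.15 K and each molecule is an ideal gas at 1 atm; where two molecules become one, the free motion of two is traded for vibration in one, and the entropy so lost puts the reaction energy in free energy above the electronic one. In electronic energy the reaction energy of the hydrogen member is -57.0 kcal/mol and that of the chloro member -65.0 kcal/mol; the two differ by 8.0 kcal/mol, with the chloro member the lower. The reaction energies in free energy are -40.0 kcal/mol (the hydrogen member) and -46.7 kcal/mol (the chloro member); the two differ by 6.7 kcal/mol, with the chloro member the lower. Subtracting the hydrogen member's reaction energy from the chloro member's gives the energy of a formal exchange: the chloro member's reaction forwards, the hydrogen member's backwards. The hydrogen member's reaction energy shifts by +17.0 kcal/mol between electronic energy and free energy; the chloro member's shifts by +18.3 kcal/mol; with its sign, the difference is -8.0 kcal/mol before and -6.7 kcal/mol after the change, 1.3 kcal/mol apart. From 45 reactions of this class 60 pairs were formed and counted: the median sizes are 17.7 kcal/mol for the shift of a reaction energy and 0.5 kcal/mol for the change of a difference; in eight pairs out of ten the change stays at 1.3 kcal/mol or less; for the 39 pairs that can be ranked in electronic energy, the ranking in free energy is the same in 31, reversed in none and too close to call in 8; the pairs counted for the class include this pair. Looking ahead to the next pair of this class, no correction is applied: the difference in electronic energy is taken over in free energy, and eight times out of ten that misses by 1.3 kcal/mol or less; the ranking is kept in 31 of 39 ranked pairs; a difference changes by 0.5 kcal/mol in the median, a reaction energy on its own shifts by 17.7 kcal/mol: at least twice as much; the 1.3 kcal/mol reflects how the differences scatter, not how accurate the harmonic treatment is. This pair: a change of 1.3 kcal/mol in the difference, within the 1.3 kcal/mol that covers eight pairs in ten; the ranking is the same both times: the chloro member lies lower in electronic energy and in free energy.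

How often such an estimate holds was counted on some computed cases of the class; for further cases it may hold less often.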